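Let us start with what is drawn. We have two molecules, `[NH:4]=[CH2:8]` and `C=[C:3]=[CH:7][CH:1](N)N`. The first is small: N4 is doubly bonded to the methylene carbon C8 and carries one hydrogen. In the second, C3 is the central carbon of a cumulated pair of double bonds, with a terminal methylene group on one side and C7 on the other. C7 is joined to C1, and C1 bears two amino groups and the hydrogen H1.

Now the product, `C=[C:3]([CH:7]=[C:1](N)N)[CH2:8][NH2:4]`. C8-C3 forms, N4-H1 forms and C1-H1 breaks. Along with that, C3-C7 drops to a single bond, C1-C7 rises to a double bond, and C8-N4 drops to a single bond. We trace the reacting atoms around: C8, C3, C7, C1, H1, N4, and back to C8. At the saddle point they make a ring of six atoms, with the hydrogen passing from carbon to nitrogen while the carbon-carbon bond closes on the other side.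

The saddle point and the minima on both sides were optimised at B3LYP-D3(BJ)/def2-SVP in the gas phase, and every other level is a single point on those structures. How high is the climb at the geometry's own level? How does the number move when the level is changed?

We fix the convention before any energy goes on the board: unless something else is named, an energy here is an electronic energy at B3LYP-D3(BJ)/def2-SVP in the gas phase, and a barrier is counted from the separated molecules. For the geometry's own level the calculation gives a 20.0 kcal/mol barrier in electronic energy above the separated molecules at B3LYP-D3(BJ)/def2-SVP in the gas phase.

Next we take the level that differs by name in the dispersion term alone, which yields a 26.1 kcal/mol barrier in electronic energy above the separated molecules at B3LYP/def2-SVP//B3LYP-D3(BJ)/def2-SVP in the gas phase. As for the shift, set against B3LYP-D3(BJ)/def2-SVP, B3LYP/def2-SVP//B3LYP-D3(BJ)/def2-SVP raises the barrier, counted from the separated molecules, by 6.1 kcal/mol, both in electronic energy in the gas phase.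

Then we turn to the remaining level, where we find a 28.1 kcal/mol barrier in electronic energy above the separated molecules at M06-2X/def2-TZVP//B3LYP-D3(BJ)/def2-SVP in the gas phase. Here, set against B3LYP-D3(BJ)/def2-SVP, M06-2X/def2-TZVP//B3LYP-D3(BJ)/def2-SVP raises the barrier, counted from the separated molecules, by 8.1 kcal/mol, both in electronic energy in the gas phase.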